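A: In `O=[N+]([O-])c1ccc([C:6]2=[CH:3][C:9](=O)[C@H:2]2Cl)cc1>>O=[N+]([O-])c1ccc(/[C:6]([CH:3]=[C:9]=O)=[CH:2]/Cl)cc1`, C9-C2 breaks. C9-C3 rises to a double bond, C6-C2 rises to a double bond, and C3-C6 drops to a single bond. No bond forms between atoms that start out unbonded.

B: Give the step its name.

A: The step drawn here, read from left to right, is an electrocyclic ring opening of a cyclobutenone to a vinylketene.

B: Walk me round the reactant. What sits on each of those atoms?

A: The reactant has a four-membered ring with a carbonyl group in it. C9 is the carbonyl carbon and carries the oxygen. C3 carries one hydrogen and is doubly bonded to C6. C6 carries the nitrophenyl group, with the nitro group para to the ring. C2 carries a chlorine and one hydrogen, and it is the stereocentre of the reactant.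

B: And the other side of the arrow?

A: The ring is gone and an open chain stands in its place. C9 now has two double bonds, one to its oxygen and one to C3, which makes the ketene unit. C3 is joined to C6 by a single bond. C6 keeps the nitrophenyl group and is doubly bonded to C2. C2 keeps its chlorine and its hydrogen, and it is now an alkene carbon. The nitrophenyl group itself has no bond on the list of changes.

B: Then these are the open questions. How high is the barrier on this path? Where does the transition state lie? In how many stages do the four bonds change?

A: We follow the path from the reactant end. What follows is electronic energy at B3LYP-D3(BJ)/def2-SVP in the gas phase wherever nothing else is named, with each barrier counted from the minimum at the reactant end of the path. Bond orders are Wiberg bond orders in the IAO basis.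

B: Where do C9 and C2 stand on the climb?

A: For that pair, at 25% of the stretch of the path in which the bonds change the electronic energy at B3LYP-D3(BJ)/def2-SVP in the gas phase is 22.7 kcal/mol above the minimum at the reactant end of the path, with C9-C2 at 1.86 Å (bond order 0.71).

B: Now the saddle point. Where does the transition state lie?

A: In the calculation, the transition state comes at 56% of the stretch of the path in which the bonds change.

B: How high is it?

A: The path has a barrier in electronic energy above the minimum at the reactant end of the path at B3LYP-D3(BJ)/def2-SVP in the gas phase that comes to 32.3 kcal/mol. Beside it stands a barrier in electronic energy above the minimum at the reactant end of the path at ωB97M-V/def2-TZVP//B3LYP-D3(BJ)/def2-SVP in the gas phase that comes to 34.5 kcal/mol.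

B: How does its position read in terms of the bonds?

A: Judged by how far the bond changes have come, the transition state is late. For the breaking bond, C9-C2 reaches half of its change at 49% of the stretch of the path in which the bonds change.

B: And the number of stages?

A: Along the path the bonds change in one stage.

B: Beyond the transition state, what do C9 and C2 show?

A: Here, at 74% of the stretch of the path in which the bonds change the electronic energy at B3LYP-D3(BJ)/def2-SVP in the gas phase is 29.5 kcal/mol above the minimum at the reactant end of the path, with C9-C2 at 2.30 Å (bond order 0.22). At 74% of that stretch the path is not yet at its end: the energy there lies 31.7 kcal/mol above the minimum at the product end of the path. The calculation gives a reaction energy of -2.2 kcal/mol in electronic energy between the minima at the two ends of the path at B3LYP-D3(BJ)/def2-SVP in the gas phase.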